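Which bonds have to be made and broken in `O=[C:2]=[C:8](F)F.Cl[C:5]#[CH:7]>>O=[C:2]1[C:8](F)(F)[CH:7]=[C:5]1Cl`? The step drawn here, read from left to right, is a [2+2] cycloaddition of a ketene with an alkyne to a cyclobutenone. To make: C8-C7 and C2-C5, two new carbon-carbon bonds, each joining an atom of one molecule to an atom of the other. To break: no bond is lost outright, but C8-C2 drops to a single bond and C5-C7 drops to a double bond. The left side holds two molecules: the ketene `O=[C:2]=[C:8](F)F`, whose reacting atoms are C2 and C8, and the alkyne `[CH:7]#[C:5]Cl`, whose reacting atoms are C5 and C7. The right side holds one molecule, the cyclobutenone `O=[C:2]1[C:5](Cl)=[CH:7][C:8]1(F)F`, with a ring of four carbon atoms. Substituents at the reacting atoms: two fluorines on C8, the oxygen on C2, the chlorine on C5, the hydrogen on C7. Note the pairing: the fluorine-bearing C8 bonds to the hydrogen-bearing C7, and the oxygen-bearing C2 bonds to the chlorine-bearing C5. Both reaction energies are taken between the separate, relaxed molecules of the two sides, the reactant side's energy being taken off the product side's; geometries, harmonic frequencies and energies are all computed at B3LYP-D3(BJ)/def2-SVP in the gas phase; the class is one in which two molecules become one. For this step the calculation gives a reaction energy of -77.6 kcal/mol in electronic energy and of -73.6 kcal/mol with zero-point energy: its correction is +4.0 kcal/mol. The correction is a change in zero-point energy, the energy that every vibration keeps even at absolute zero: where two molecules join, part of their translation and rotation turns into new vibrations, which add to the product side's zero-point energy. Taking every class together, over 22,029 computed steps in which two molecules become one, none larger than 28 non-hydrogen atoms, the middle one of the corrections is +4.5 kcal/mol; four in five stay between +3.4 kcal/mol and +5.6 kcal/mol; a step of an unknown class can go by this: add 4.5 kcal/mol to its electronic reaction energy, give or take 1.1 kcal/mol. That margin comes from the classes counted, most of them cycloadditions, and holds less often outside them. Among 76 counted steps of this class the median correction is +4.0 kcal/mol; +3.5 kcal/mol to +5.2 kcal/mol holds four in five; this step lies inside that range. On a further step of the class the estimate of the reaction energy with zero-point energy is its electronic reaction energy plus 4.0 kcal/mol, give or take 1.2 kcal/mol, that range's farthest reach from its median; what the margin covers is the correction's spread, not the error of a reaction energy. Here the rule by the count of molecules yields -73.1 kcal/mol and the calculation -73.6 kcal/mol: a gap of 0.5 kcal/mol, inside that rule's margin of 1.1 kcal/mol. With the class's median, -77.6 kcal/mol plus 4.0 kcal/mol, the estimate for this step, -73.6 kcal/mol, meets the computed value to the tenth; the nearer estimate is the class's.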